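`Fc1cc(F)cc([C:3]2(c3cc(F)cc(F)c3)[N:7]=[N:5][CH2:8][S:6]2)c1`

Notes to self, substituents at the reacting atoms come first. C3 carries two phenyl rings, each with a fluorine at both meta positions, and its other two neighbours are N7 and S6. C8 is a methylene end with two hydrogens, and its neighbours are N5 and S6. The sulfur S6 bridges the two carbons.

The step, with labels on: `Fc1cc(F)cc([C:3]2(c3cc(F)cc(F)c3)[N:7]=[N:5][CH2:8][S:6]2)c1>>Fc1cc(F)cc([C-:3](c2cc(F)cc(F)c2)[S+:6]=[CH2:8])c1.[N:7]#[N:5]`.

As drawn, from left to right, this step is a loss of dinitrogen from a 2,5-dihydro-1,3,4-thiadiazole to a reactive thiocarbonyl ylide, which goes on to a thiirane in the Barton-Kellogg olefination.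

Left side: one neutral molecule, built on a five-membered ring. The ring holds one sulfur, two carbons and two adjacent nitrogens, and those nitrogens, N7 and N5, share a double bond.

Right side: two molecules. One is dinitrogen, made of N7 and N5 alone. The other is the ylide, an open chain with S6 in the middle, C3 at one end and the methylene carbon C8 at the other. Its formal charges are plus on S6 and minus on C3, and C3 still bears both fluorinated aryl groups, which leaves the ylide neutral overall.

Two bonds break: C8-N5 and N7-C3. With both gone, the ring is open and the nitrogen pair is a separate molecule. No atom pair on the right is bonded anew: each multiple bond there joins two atoms that were already neighbours in the ring. N5-N7 rises to a triple bond. C8-S6 rises to a double bond, which puts the methylene end on sulfur through that double bond.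

Reaction energies are differences between the separate, relaxed molecules of the two sides; only the level of the energy changes: the geometries are those of B3LYP-D3(BJ)/def2-SVP; the comparison is of electronic energies in the gas phase.

From M06-2X/def2-TZVP to ωB97M-V/def2-TZVP this step's reaction energy goes from -4.6 kcal/mol to -0.6 kcal/mol: a shift of +4.0 kcal/mol.

Among the 31 steps counted for this class, shifts run from +2.2 kcal/mol to +4.1 kcal/mol in eight cases of ten, with a median of +3.5 kcal/mol; this step, one of those counted, lies inside that span.

As to a further step of the class, the reaction energy at ωB97M-V/def2-TZVP is estimated as the one at M06-2X/def2-TZVP plus 3.5 kcal/mol, with a margin of 1.3 kcal/mol (how far the span above reaches from its median); the margin tells how well the one level can stand in for the other in this class, not how accurate either is.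

For this step the rule yields -4.6 kcal/mol plus 3.5 kcal/mol, that is -1.1 kcal/mol; the calculation at ωB97M-V/def2-TZVP has -0.6 kcal/mol; the difference, 0.5 kcal/mol, is inside the margin.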